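Of the four ways to join these two molecules, which one has the lowest barrier, and is there a single answer at all?

Let us put the partners on the board: `C[Si](C)(C)[c:3]1o[cH:9][cH:1][cH:4]1` and `FC[CH:8]=[O:6]`. On the furan ring, C3 carries the trimethylsilyl group and is bonded to the ring oxygen. C9 is bonded to that same oxygen from the other side and carries a hydrogen. C4 and C1 complete the ring. The aldehyde has its carbonyl carbon C8 and its carbonyl oxygen O6, with the fluoromethyl group on C8. We write out one path in full, the exo ortho one: `C[Si](C)(C)[c:3]1o[cH:9][cH:1][cH:4]1.FC[CH:8]=[O:6]>>C[Si](C)(C)[C@@:3]12O[C@@H:9]([CH:1]=[CH:4]1)[O:6][C@@H:8]2CF`.

Now the fork. The aldehyde can join the ring in two orientations, and each orientation has two names. On the ortho paths, C3-C8 forms and C9-O6 forms. On the meta paths, C9-C8 forms and C3-O6 forms. The ortho products, `C[Si](C)(C)[C@@:3]12[CH:4]=[CH:1][C@@H:9]([O:6][C@@H:8]1CF)O2` and `C[Si](C)(C)[C@:3]12[CH:4]=[CH:1][C@H:9]([O:6][C@@H:8]1CF)O2`, have the carbon with the fluoromethyl group bonded to C3. The meta products, `C[Si](C)(C)[C@:3]12[CH:4]=[CH:1][C@H:9](O1)[C@@H:8](CF)[O:6]2` and `C[Si](C)(C)[C@@:3]12[CH:4]=[CH:1][C@@H:9](O1)[C@@H:8](CF)[O:6]2`, have that carbon bonded to C9, with O6 bonded to C3. Within each pair the same bonds form, and the two paths go by the names exo and endo. Every product keeps the ring oxygen between C3 and C9 and gains a bridge of two atoms, C8 and O6, across those same two carbons. On all four paths, C8-O6 drops to a single bond, C1-C4 gains double-bond character, and C3-C4 and C1-C9 drop to single bonds.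

Bond orders will come up on the way, and bond orders are Wiberg bond orders in the IAO basis, at B3LYP-D3(BJ)/def2-SVP. So let us ask our questions. How far has each new bond come at each transition state? How high is each barrier? Does the choice between ortho and meta show in those barriers, and the choice between exo and endo? And what of the reaction energies?

Take the exo ortho path. The reacting atoms form a ring of six atoms at the transition state, and the calculation finds C3-C8 at 1.89 Å and C9-O6 at 1.97 Å at the transition state of the exo ortho path. C3-C8 stands at 63% of its change in bond order, and C9-O6 stands at 43% of its change in bond order.

The endo meta path makes the other pair of new bonds, again with a ring of six reacting atoms. Its optimised structure has C9-C8 at 1.76 Å and C3-O6 at 2.04 Å at the transition state of the endo meta path. C9-C8 stands at 74% of its change in bond order, and C3-O6 stands at 42% of its change in bond order.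

The endo ortho path takes us back to the ortho bonds, and its reacting atoms also form a ring of six. Here the saddle point shows C3-C8 at 1.87 Å and C9-O6 at 1.94 Å at the transition state of the endo ortho path. C3-C8 stands at 64% of its change in bond order, and C9-O6 stands at 45% of its change in bond order.

That leaves the exo meta path, with the meta bonds and a ring of six reacting atoms. In the computed structure we read C9-C8 at 1.77 Å and C3-O6 at 2.07 Å at the transition state of the exo meta path. C9-C8 stands at 72% of its change in bond order, and C3-O6 stands at 40% of its change in bond order.

Now to the heights of these four saddle points. Unless the sentence names something else, read every energy as electronic energy at ωB97M-V/def2-TZVP on geometries from B3LYP-D3(BJ)/def2-SVP in the gas phase and every barrier as measured from the separated molecules. Across the four paths the calculation places them, in rising order of the barrier in electronic energy above the separated molecules at ωB97M-V/def2-TZVP//B3LYP-D3(BJ)/def2-SVP in the gas phase: the exo meta path, 19.1 kcal/mol, and the endo meta path, 19.2 kcal/mol, about the same; the endo ortho path, 21.2 kcal/mol; the exo ortho path, 22.6 kcal/mol. Take the two meta paths: the barrier in electronic energy above the separated molecules at ωB97M-V/def2-TZVP//B3LYP-D3(BJ)/def2-SVP in the gas phase of the endo meta path and that of the exo meta path lie 0.1 kcal/mol apart, which counts as about the same. The exo meta path and the endo meta path lie too close to name a winner. Along the exo pair, the barrier in electronic energy above the separated molecules at ωB97M-V/def2-TZVP//B3LYP-D3(BJ)/def2-SVP in the gas phase of the exo meta path lies 3.5 kcal/mol below that of the exo ortho path. Setting the endo ortho path beside exo meta, the barrier in electronic energy above the separated molecules at ωB97M-V/def2-TZVP//B3LYP-D3(BJ)/def2-SVP in the gas phase of the endo ortho path lies 2.1 kcal/mol above that of the exo meta path. Over the whole series we have a range of 3.5 kcal/mol between the lowest and the highest value of the barrier in electronic energy above the separated molecules at ωB97M-V/def2-TZVP//B3LYP-D3(BJ)/def2-SVP in the gas phase in the series.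

Where on the path do these transition states stand? The transition state is central in all four paths. And in the two meta structures, which new bond has come further? At the transition state of the exo meta path, C9-C8 is further along than C3-O6, and at the transition state of the endo meta path, C9-C8 is further along than C3-O6.

Now the reaction energies. Side by side we have them, in rising order of the reaction energy in electronic energy between the separate, relaxed molecules of the two sides at ωB97M-V/def2-TZVP//B3LYP-D3(BJ)/def2-SVP in the gas phase: the exo ortho path, 0.7 kcal/mol; the endo ortho path, 1.9 kcal/mol, and the exo meta path, 1.9 kcal/mol, about the same; the endo meta path, 3.3 kcal/mol. Does the reaction energy go along with the barrier here?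

Among the four paths, in every pair that differs in both, the lower barrier in electronic energy above the separated molecules at ωB97M-V/def2-TZVP//B3LYP-D3(BJ)/def2-SVP in the gas phase goes with the higher reaction energy between the separate, relaxed molecules of the two sides; in one further pair the barrier differs though the reaction energy does not.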